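In `c1ccc([C:8]#[N+:7][S-:4])cc1.CS(=O)(=O)/[CH:5]=[CH:9]/C>>CS(=O)(=O)[C@@H:5]1[S:4][N:7]=[C:8](c2ccccc2)[C@H:9]1C` two bonds have to be made: C8-C9 and S4-C5. The nitrile carbon C8 takes on C9, the alkene carbon that carries the methyl group, and the terminal sulfur S4 takes on C5, the alkene carbon that carries the methylsulfonyl group. C9-C5 is drawn double on the left and drops to a single bond in the product. C8-N7 is drawn triple on the left and double on the right. The sulfur and the nitrogen stay joined, so S4, N7, C8, C9 and C5 close into a five-membered ring, with the phenyl group on C8, the methyl group on C9 and the methylsulfonyl group on C5.

As drawn, from left to right, this step is a 1,3-dipolar cycloaddition of a nitrile sulfide to an alkene.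

What I want from a calculation on this pair is a barrier, and a barrier always belongs to a level. Here the saddle point and the minima on both sides were optimised at B3LYP-D3(BJ)/def2-SVP in gas phase. Those same structures then went, untouched, to two other levels as single points: B3LYP-D3(BJ)/6-31G(d) and M06-2X/def2-TZVP. How far does the barrier differ from level to level? Which way does each shift go? And what becomes of the reaction energy on the same structures?

Unless the sentence names something else, read every energy as electronic energy at B3LYP-D3(BJ)/def2-SVP in the gas phase and every barrier as measured from the separated molecules.

Take the change of basis set alone to begin with: from B3LYP-D3(BJ)/def2-SVP to B3LYP-D3(BJ)/6-31G(d)//B3LYP-D3(BJ)/def2-SVP the barrier, counted from the separated molecules, rises by 2.7 kcal/mol; both barriers are in electronic energy in the gas phase. Now a new functional and a new basis set at once: from B3LYP-D3(BJ)/def2-SVP to M06-2X/def2-TZVP//B3LYP-D3(BJ)/def2-SVP the barrier, counted from the separated molecules, rises by 7.9 kcal/mol; both barriers are in electronic energy in the gas phase.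

Now the barriers themselves, in the same order of levels, beginning with the level of the geometry. The calculation gives this step a barrier of 2.1 kcal/mol above the separated molecules, in electronic energy at B3LYP-D3(BJ)/def2-SVP in the gas phase. With the basis set changed, the step has a barrier of 4.8 kcal/mol above the separated molecules, in electronic energy at B3LYP-D3(BJ)/6-31G(d)//B3LYP-D3(BJ)/def2-SVP in the gas phase. With both changed, the step carries a barrier of 10.0 kcal/mol above the separated molecules, in electronic energy at M06-2X/def2-TZVP//B3LYP-D3(BJ)/def2-SVP in the gas phase.

Then the far end of the path, the finished ring set against the two starting molecules, again level by level. Closing the ring comes with a reaction energy of -47.5 kcal/mol between the separate, relaxed molecules of the two sides, in electronic energy at B3LYP-D3(BJ)/def2-SVP in the gas phase. The change of basis set gives a reaction energy of -46.2 kcal/mol between the separate, relaxed molecules of the two sides, in electronic energy at B3LYP-D3(BJ)/6-31G(d)//B3LYP-D3(BJ)/def2-SVP in the gas phase. The last of the three levels gives a reaction energy of -46.7 kcal/mol between the separate, relaxed molecules of the two sides, in electronic energy at M06-2X/def2-TZVP//B3LYP-D3(BJ)/def2-SVP in the gas phase.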